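The question is which bonds change between the two sides of the step below, and what margin is to be kept on a further step of its class.

In `Clc1ccccc1[C:9](c1ccccc1Cl)=[O+:6][O-:2].[NH3:5]>>Clc1ccccc1[C:9](c1ccccc1Cl)([O:6][OH:2])[NH2:5]`, two chlorophenyl rings sit on the reacting carbon C9, each with its chlorine on the ring carbon adjacent to the point of attachment; O6 is bonded to C9, O2 is the terminal oxygen on O6, and N5 bears H5 and two further hydrogens. The step drawn here, read from left to right, is an addition of an N-H bond across a carbonyl oxide.

The left side holds two molecules. The first, `Clc1ccccc1[C:9](c1ccccc1Cl)=[O+:6][O-:2]`, has C9-O6 drawn as a double bond, a formal positive charge on O6 and a formal negative charge on O2. Its C9 has three neighbours: O6 and one carbon from each ring. The second, `[NH3:5]`, is ammonia, and its nitrogen N5 is the atom that bonds to C9.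

The right side holds one molecule, `Clc1ccccc1[C:9](c1ccccc1Cl)([O:6][OH:2])[NH2:5]`, with no formal charge on any atom. Its C9 has four neighbours: the two ring carbons, O6 and N5. C9-N5 is a new bond. O2-H5 is also a new bond, and N5-H5 is lost: H5 passes from N5 to O2. C9-O6 drops to a single bond. N5 stands in the product as an amino group with its two remaining hydrogens, while O6, O2 and H5 make up a hydroperoxy group on C9.

Reaction energies are differences between the separate, relaxed molecules of the two sides; one set of geometries, optimised at B3LYP-D3(BJ)/def2-SVP, serves both levels; the comparison is of electronic energies in the gas phase. The reaction energy of this step is -43.5 kcal/mol at M06-2X/def2-TZVP, -42.7 kcal/mol at ωB97M-V/def2-TZVP, a shift of +0.8 kcal/mol. In this class, with 41 steps counted, the shift has a median of +0.9 kcal/mol, eight of ten from +0.4 kcal/mol to +1.6 kcal/mol; not among those counted, this step lies inside that span. For a further step of this class, add 0.9 kcal/mol to the value at M06-2X/def2-TZVP, and the result estimates that step's reaction energy at ωB97M-V/def2-TZVP, usually to within 0.7 kcal/mol, as far as that span reaches from the median; the margin is on the shift between the two levels alone, not on how accurate either level is; the margin, 0.7 kcal/mol, is more than half of the median's 0.9 kcal/mol: the rule tells which way the reaction energy shifts rather than by how much. This step by the rule: -43.5 kcal/mol plus 0.9 kcal/mol comes to -42.6 kcal/mol; the value computed at ωB97M-V/def2-TZVP is -42.7 kcal/mol, a gap of 0.1 kcal/mol, inside the margin; if the 0.9 kcal/mol is left out, the gap comes to 0.8 kcal/mol.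

How often such an estimate holds was counted on some computed cases of the class; for further cases it may hold less often.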